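As drawn, the step is `O=[c:6]1[o:5][n:1][c:3]([CH2:8]c2ccc(-c3ccc(Br)cc3)cc2)[o:7]1>>O=[C:6]=[O:5].Brc1ccc(-c2ccc([CH2:8][N:1]=[C:3]=[O:7])cc2)cc1`. As drawn, from left to right, this step is a loss of carbon dioxide from a dioxazolone to an isocyanate (the Lossen type).

On C3 of the reactant sits a methylene group, C8, and this methylene group bears a biphenyl unit whose outer ring has a bromine para to the bond between the two rings. The dioxazolone ring itself is five-membered, made up of two carbons, two oxygens and one nitrogen, and it carries that one substituent. In the ring, C3 has N1 and O7 as neighbours, N1 is bonded to O5, and O5 and O7 are both bonded to C6. C6 also bears a carbonyl oxygen with no label. N1 has no substituent outside the ring.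

The product side holds two molecules. One is carbon dioxide, built from C6, O5 and the unlabelled carbonyl oxygen. The other is the isocyanate, in which the methylene carbon C8 is bonded to N1 and the bromine-bearing biphenyl unit remains on C8. In this molecule C3 has N1 and O7 as its two neighbours.

C8-N1 is the new bond on the product side. Three bonds of the reactant are gone: C8-C3, N1-O5 and C6-O7. C8 passes from C3 to N1. C3-O7 rises to a double bond in the isocyanate, and O5-C6 rises to a double bond in carbon dioxide.

The comparison is of electronic energies in the gas phase; each reaction energy is taken between the separate, relaxed molecules of the two sides; the two levels differ in how the energy is computed, not in the structures: the geometries are those of B3LYP-D3(BJ)/def2-SVP. This step's reaction energy reads -38.5 kcal/mol at B3LYP-D3(BJ)/def2-SVP and -42.5 kcal/mol at B3LYP-D3(BJ)/def2-TZVP: the reaction energy shifts by -4.0 kcal/mol. In this class, with 256 steps counted, the shift has a median of -3.9 kcal/mol, eight of ten from -4.5 kcal/mol to -3.5 kcal/mol; among those counted, this step lies inside that span. For a further step of this class, take 3.9 kcal/mol off its reaction energy at B3LYP-D3(BJ)/def2-SVP to estimate the one at B3LYP-D3(BJ)/def2-TZVP, allowing 0.6 kcal/mol, that span's farthest reach from its median; what the margin covers is the shift's spread among the counted steps, not the error of either level. Applied to this step, the rule turns -38.5 kcal/mol into -42.4 kcal/mol (less 3.9 kcal/mol); the calculation at B3LYP-D3(BJ)/def2-TZVP has -42.5 kcal/mol, a gap of 0.1 kcal/mol, inside the margin.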